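`C[C:3]1=[C:4](c2ccc(Br)cc2)[CH2:5][C:9](=O)[O:2][CH2:1]1`

To make and break: C5-C9 breaks and C1-O2 breaks, and that is the whole list of bonds lost. No pair of atoms that stand apart in the reactant ends up bonded. The rest is a shift in bond order: C5-C4 rises to a double bond, C3-C1 rises to a double bond, O2-C9 rises to a double bond, and C4-C3 drops to a single bond. With labels on the reacting atoms, the step is `C[C:3]1=[C:4](c2ccc(Br)cc2)[CH2:5][C:9](=O)[O:2][CH2:1]1>>C[C:3]([C:4](c1ccc(Br)cc1)=[CH2:5])=[CH2:1].O=[C:9]=[O:2]`.

The reactant is `C[C:3]1=[C:4](c2ccc(Br)cc2)[CH2:5][C:9](=O)[O:2][CH2:1]1`, a cyclic ester with a six-membered ring. Keep the ring straight by walking round it. C1 is a methylene carbon bonded to the ring oxygen O2. O2 is bonded to the carbonyl carbon C9, which also carries the second oxygen, the one outside the ring. C9 is bonded to the methylene carbon C5, C5 to C4, C4 to C3, and C3 back to C1. C3 and C4 are the two carbons of the ring's drawn double bond. C3 carries a methyl group. C4 carries a phenyl ring with bromine at its para position. C1 and C5 each carry two hydrogens.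

Two molecules come out of the one ring. C9 leaves with O2 and the outer oxygen as carbon dioxide, `O=C=O`. The other ring carbons, C1, C3, C4 and C5, make up the four-carbon chain of the diene `[CH2:1]=[C:3](C)[C:4](=[CH2:5])c1ccc(Br)cc1`. In it, C1 and C5 are the two methylene ends, and C3 and C4 are the inner carbons, bonded to each other. The methyl group stays on C3 and the bromophenyl group stays on C4, so the two groups stand on neighbouring inner carbons of the diene.

A card of this reaction's class is counted over 38 reactions that we have computed ourselves, each with a path that joins its two ends; each is, as drawn, a retro-hetero-Diels-Alder loss of carbon dioxide from a 3,6-dihydro-2-pyranone to a diene; all of them start from a 3,6-dihydro-2-pyranone with groups at positions 4 and 5, and have an aryl or hetaryl group as their varied group; the card was counted without this reaction, of which the same holds. The level is ωB97M-V/def2-TZVP//B3LYP-D3(BJ)/def2-SVP in the gas phase, the energies are electronic, and a barrier counts from the minimum at the reactant end of the path. Eight of ten barriers of the card lie between 43.0 kcal/mol and 48.5 kcal/mol; the median, 44.5 kcal/mol, is the estimate for this reaction. As an estimate for a member left out, the median of the others has a mean absolute error of 1.7 kcal/mol; for 71% of the members it lies within two kcal/mol. This reaction's barrier from the calculation itself is 44.1 kcal/mol. This barrier lies inside the span in which eight of ten of the card's barriers lie. The estimate is 0.4 kcal/mol too high; this miss is smaller than the card's mean error, 1.7 kcal/mol. At the saddle point, C5-C9 measures 1.70 Å to 1.78 Å in eight of ten of the card's reactions; the estimate, their median, is 1.75 Å, the calculated length 1.71 Å, 0.04 Å apart; C1-O2 measures 2.17 Å to 2.25 Å in eight of ten of the card's reactions; the estimate, their median, is 2.22 Å, the calculated length 2.26 Å, 0.04 Å apart. Judged by how far the bond changes have come, the transition state is central.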